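`C[C:2]1=[C:4](C)[CH2:1][N:3]=[N:9][CH2:5]1>>C[C:2]([C:4](C)=[CH2:1])=[CH2:5].[N:3]#[N:9]`

`CCOC(=O)[C:2]1=[C:4](C)[CH2:1][N:3]=[N:9][CH2:5]1>>CCOC(=O)[C:2]([C:4](C)=[CH2:1])=[CH2:5].[N:3]#[N:9]`

The two reactions shown share their class: either one, taken from left to right as drawn, is a retro-Diels-Alder loss of dinitrogen from a 3,6-dihydropyridazine to a diene.

One group tells the two drawings apart: C2 carries a methyl group in the methyl member and an ethoxycarbonyl group in the ethoxycarbonyl member. The left-hand side of each reaction is one molecule, a six-membered ring with two nitrogen atoms side by side. In ring order its atoms are C2, C4, C1, N3, N9 and C5, with double bonds drawn at C2-C4 and N3-N9. The right-hand side is two molecules: an open-chain diene with C1, C4, C2 and C5 in a row, and dinitrogen made of N3 and N9. In both members, C1-N3 and C5-N9 break. C1-C4 rises to a double bond, C2-C5 rises to a double bond, N3-N9 rises to a triple bond, and C2-C4 drops to a single bond. The changed group stands on C2 on both sides, directly on an atom whose bonds change. On the left, C2 is a ring carbon of the C2-C4 double bond and is next to C5, which is bonded to N9. On the right, C2 is an inner carbon of the diene, with its double bond to C5 and its single bond to C4.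

Lower means further towards the negative; at 1.0 kcal/mol or less apart, two reaction energies are too close to call; one definition serves both members: right-hand side less left-hand side, taken between the separate, relaxed molecules of the two sides; the four reaction energies are electronic energies, computed at B3LYP-D3(BJ)/def2-SVP; the four numbers rest on the structures optimised in the gas phase.

In the gas phase, -30.3 kcal/mol is computed as the reaction energy of the methyl member, -25.8 kcal/mol as that of the ethoxycarbonyl member: the methyl member is lower in reaction energy by 4.5 kcal/mol.

The methyl member has a reaction energy of -28.2 kcal/mol in a conductor-like polarizable continuum model of toluene, the ethoxycarbonyl member one of -23.9 kcal/mol; the two differ by 4.3 kcal/mol, with the methyl member the lower.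

Run the ethoxycarbonyl member's reaction forwards and the methyl member's backwards, on paper: the energy of that exchange is the ethoxycarbonyl member's reaction energy less the methyl member's.

From the gas phase to the conductor-like model of toluene, +2.1 kcal/mol is the shift of the methyl member's reaction energy and +1.9 kcal/mol that of the ethoxycarbonyl member's; the difference between the two changes by 0.2 kcal/mol, from +4.5 kcal/mol to +4.3 kcal/mol.

For this class the count runs over 315 pairs, which draw on 253 reactions: a pair's difference changes by a median of 0.2 kcal/mol, against 1.7 kcal/mol for a reaction energy alone, both as sizes; in eight pairs out of ten the change is 0.4 kcal/mol or less; ranking is possible in the gas phase for 240 pairs: in the conductor-like model of toluene the ranking comes out the same in 233, opposite in none, too close to call in 7; this pair is part of that count.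

For a pair of the class that was not counted, the difference in the conductor-like model of toluene can be put equal to the one in the gas phase, a rule that is off by 0.4 kcal/mol or less eight times out of ten; the lower member stays the lower in 233 of 240 pairs that can be ranked; one reaction energy alone shifts by 1.7 kcal/mol in the median, at least double the 0.2 kcal/mol of a difference; whether the continuum model is right in itself, these counts do not say.

In this pair the difference changes by 0.2 kcal/mol, within the rule's 0.4 kcal/mol; in the gas phase as in the conductor-like model of toluene, the lower reaction energy belongs to the methyl member.

How often such an estimate holds was counted on some computed cases of the class; for further cases it may hold less often.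

On the same geometries the more reliable ωB97M-V/def2-TZVP gives gas-phase reaction energies of -36.0 kcal/mol for the methyl member and -31.8 kcal/mol for the ethoxycarbonyl member.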